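I have two bonds to make in `CC[C:7]#[N+:5][N-:4]C.C[C:9]#[C:6]CO>>CC[c:7]1[n:5][n:4](C)[c:6](CO)[c:9]1C`: C7-C9 and N4-C6. Nothing is drawn as breaking. As drawn, from left to right, this step is a 1,3-dipolar cycloaddition of a nitrile imine to an alkyne.

I read the left molecule atom by atom. C7 carries the ethyl group. It is tied to N5 by a triple bond. N5 holds the formal plus charge and is singly bonded to N4. N4 holds the formal minus charge and carries a methyl group. So the atoms that take up new bonds in this chain are C7 and N4, with N5 between them.

Now the alkyne. C9 carries a methyl group. C6 carries the hydroxymethyl group. C9-C6 is the triple bond.

The labels fix the pairing. C7 meets C9, the carbon with the methyl group. N4 meets C6, the carbon with the hydroxymethyl group. So the methyl group on N4 stands next to the hydroxymethyl group in the drawn product.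

The molecule on the right holds a ring of five atoms. Its two nitrogens are neighbours. C7-N5 and C9-C6 are both ring bonds there, and each is drawn triple on the left. I will follow the two new bonds along the path.

I fix my terms now: the level is B3LYP-D3(BJ)/def2-SVP in the gas phase, the energies are given in electronic energy and a barrier is counted from the complex of the two partners, unless something else is named. In the same way, bond orders are Wiberg bond orders in the IAO basis.

I look at the pairs C7, C9 and N4, C6. Once 3% of the stretch of the path in which the bonds change lies behind, the electronic energy at B3LYP-D3(BJ)/def2-SVP in the gas phase has come to 11.3 kcal/mol above the complex of the two partners; C7-C9 measures 2.55 Å (bond order 0.09), N4-C6 measures 2.67 Å (0.07).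

Where does the transition state lie? The transition state lies at 19% of the stretch of the path in which the bonds change.

How high is the barrier? The calculation gives a barrier of 14.1 kcal/mol at B3LYP-D3(BJ)/def2-SVP in the gas phase, in electronic energy, above the complex of the two partners. A second computed value stands right beside it: a barrier of 15.2 kcal/mol at ωB97M-V/def2-TZVP//B3LYP-D3(BJ)/def2-SVP in the gas phase, in electronic energy, above the complex of the two partners.

How far have the two forming bonds come at the transition state? At the transition state the two forming bonds stand, on average, at 16% of their change in bond order; under 40% counts as early and over 60% as late, so it is early; the per cent of the stretch measures something else, the place on the way.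

I go on past the transition state. What do C7-C9 and N4-C6 measure in the stretch beyond it? Once 76% of the stretch of the path in which the bonds change lies behind, the electronic energy at B3LYP-D3(BJ)/def2-SVP in the gas phase has come to 51.3 kcal/mol below the complex of the two partners; C7-C9 measures 1.51 Å (bond order 1.10), N4-C6 measures 1.72 Å (0.92). The path goes on beyond the point at 76% of that stretch: the energy there is still 44.9 kcal/mol above the minimum at the product end of the path. For the whole step, the calculation finds a -96.2 kcal/mol reaction energy at B3LYP-D3(BJ)/def2-SVP in the gas phase, in electronic energy, between the minima at the two ends of the path.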